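Bonds to be made and broken in `COC(=O)[N:7]=[N+:1]=[N-:2].C[C:6]#[C:4]c1cccnc1>>COC(=O)[n:7]1[n:1][n:2][c:6](C)[c:4]1-c1cccnc1`: N7-C4 and N2-C6 are the two that form, and no bond breaks outright. The step drawn here, read from left to right, is a 1,3-dipolar cycloaddition of an azide to an alkyne.

Reading the left side atom by atom. In the azide, N7 carries the ester group, a methoxycarbonyl, and is drawn double to N1. N1 stands in the middle of the chain with the formal plus charge, and it is drawn double to N2, the open end of the chain, which has the formal minus charge. In the alkyne, C4 and C6 share the triple bond. C6 carries the methyl group. C4 carries the pyridine ring, with one ring carbon between the point of attachment and the ring nitrogen.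

Now the right side. The two ends of the azide chain go to the two alkyne carbons, so N7 binds the pyridine-bearing C4 and N2 binds the methyl-bearing C6. The ester group stays on N7. N1-N2 and C4-C6 stay in place as ring bonds, and C4-C6 is no longer drawn as a triple bond. The product holds a five-membered ring of three nitrogens and two carbons.

Three things to pin down for later: where the transition state lies, how high it is, and how far the bond changes have come there. Conventions go down here, ahead of any number. The setting, unless another is named: electronic energy, B3LYP-D3(BJ)/def2-SVP, the gas phase, with a barrier measured from the complex of the two partners. By bond order is meant the Wiberg bond order in the IAO basis, by charge the IAO charge.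

Where does the transition state lie along the stretch in which the bonds change? The transition state comes at 29% of the stretch of the path in which the bonds change. On the computed path, N7-C4 and N2-C6 are the bonds to look at: the point at 29% of the stretch of the path in which the bonds change has an electronic energy at B3LYP-D3(BJ)/def2-SVP in the gas phase of 24.3 kcal/mol above the complex of the two partners, with 2.29 Å for N7-C4 (bond order 0.21), 2.07 Å for N2-C6 (0.35).

How high is that saddle point? The climb comes out as a barrier of 24.3 kcal/mol above the complex of the two partners, in electronic energy at B3LYP-D3(BJ)/def2-SVP in the gas phase, next to a barrier of 28.7 kcal/mol above the complex of the two partners, in electronic energy at ωB97M-V/def2-TZVP//B3LYP-D3(BJ)/def2-SVP in the gas phase.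

How far have the bond changes come at the transition state? Judged by how far the bond changes have come at the transition state, 23% on average (under 40% early, over 60% late), the transition state is early; the per cent of the stretch says where it lies on the way, which is another measure. Along the path the bonds change in one stage.

Back to the same two pairs of atoms, N7 with C4 and N2 with C6, on the far side of the saddle point: the point at 76% of the stretch of the path in which the bonds change has an electronic energy at B3LYP-D3(BJ)/def2-SVP in the gas phase of 8.5 kcal/mol below the complex of the two partners, with 1.81 Å for N7-C4 (bond order 0.79), 1.45 Å for N2-C6 (1.10). At 76% of that stretch the path is not yet at its end: the energy there lies 43.3 kcal/mol above the minimum at the product end of the path. The calculation gives a reaction energy of -51.8 kcal/mol between the minima at the two ends of the path, in electronic energy at B3LYP-D3(BJ)/def2-SVP in the gas phase.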